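The step as drawn: `C(c1c(cc(c(OC[CH:1]=[CH2:3])[c:5]1)O)C[C@H]([C@H](Cc1c(cc(O)c(c1)O)CC)C)C)C>>c1(O)c2OC[C@H:1]([CH2:3])[c:5]2c(c(C[C@H]([C@@H](C)Cc2c(cc(c(c2)O)O)CC)C)c1)CC`. I read the groups around the reacting atoms. C5 is the radical carbon of the ring and carries no hydrogen. On one side of C5 sits the ring carbon bearing the oxygen of the allyl group. On the other side sits the ring carbon bearing an ethyl group. The oxygen holds a methylene, and that methylene holds C1. C1 is double-bonded to the terminal carbon, C3. The far half of the molecule, with its second ring and two hydroxyl groups, holds no reacting atom. I set it aside.

The drawing shows a closure of a five-membered ring by an aryl radical onto an allyl group.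

Now the bonds. C1-C5 forms. C3-C1 drops to a single bond. No bond on the drawing breaks. In the product the radical carbon is C3, a methylene attached to the new ring, and C1 is a stereocentre.

Three questions remain. How far apart are C1 and C5 at the saddle point? How far has C3-C1 stretched there? How large is the barrier?

I take the double bond as drawn: the calculation gives C3-C1 measuring 1.32 Å in the path's first minimum. Next comes C1-C5 measuring 2.30 Å at the saddle point, beside C3-C1 measuring 1.35 Å in the transition state. The closed ring then shows C1-C5 of length 1.53 Å at the path's end, with C3-C1 at 1.48 Å at the product end.

Now the energy, and I fix one convention here: the scale is gas-phase electronic energy, from the path's first minimum. OrbMol v2 (a neural network potential) provided both energies and geometries. The step faces a 3.2 kcal/mol barrier. The closed ring comes with a reaction energy of -32.0 kcal/mol, between the minima at either end. The path began from a single starting conformer. The potential approximates ωB97M-V with def2-TZVPD.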